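Start with the groups you can read off `CCC[C:7]#[N+:5][CH-:1]/[CH:6]=[N:2]/C>>CCC[c:7]1[n:5][cH:1][cH:6][n:2]1C`: a propyl group sits on C7, a methyl group on N2, and C1 and C6 each carry one hydrogen. The step drawn here, read from left to right, is a ring closure of a C-imidoyl nitrile ylide to an imidazole. What is the reactant? It is an open chain: C7 is triply bonded to N5, which bears the positive charge; N5 is joined to C1, which bears the negative charge; C1 is joined to C6, and C6 is double-bonded to N2. Which bond forms? C7-N2, joining the two ends of that five-atom stretch. In the product this new bond closes a neutral five-membered imidazole ring; with localised bonds drawn, C1-C6 rises to a double bond, C6-N2 drops to a single bond, and C7-N5 is a double bond. On geometries from B3LYP-D3(BJ)/def2-SVP throughout: electronic energies in the gas phase, with barriers from the reactant at its lowest located minimum. 3.6 kcal/mol at B3LYP-D3(BJ)/def2-SVP, 3.3 kcal/mol at B3LYP-D3(BJ)/def2-TZVP: this step's barrier moves by -0.3 kcal/mol between the two. The median move among 77 steps of its class computed alike is +0.3 kcal/mol; eight of ten moves range from -0.1 kcal/mol to +0.8 kcal/mol: this step lies under the lower end of that span. Little comes from the class's median move, +0.3 kcal/mol, so look to the allowance; what carries over to a next step computed alike is the barrier at B3LYP-D3(BJ)/def2-SVP plus the class's median, with an allowance of 0.5 kcal/mol, as an estimate of the barrier at B3LYP-D3(BJ)/def2-TZVP: eight of ten or more of the steps counted came within the allowance. Taken as it is, this step's barrier at B3LYP-D3(BJ)/def2-SVP misses the one at B3LYP-D3(BJ)/def2-TZVP by 0.3 kcal/mol; the sum comes to 3.9 kcal/mol with the median, 0.6 kcal/mol away: outside the allowance; here the barrier at B3LYP-D3(BJ)/def2-SVP taken as it is lies nearer than the sum. The 77 steps counted include this step.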